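`Fc1c(F)c(F)c([C:8]#[N+:9][CH2-:6])c(F)c1F.CN(C)[C:5]#[N:1]`

Two groups stand out at the reacting atoms: a pentafluorophenyl ring on C8 and a dimethylamino group on C5. The ring on C8 carries five fluorine atoms and no hydrogen. C6 is the one reacting atom with hydrogens on it, two of them, while N1 and N9 carry no group at all. The step as drawn is `Fc1c(F)c(F)c([C:8]#[N+:9][CH2-:6])c(F)c1F.CN(C)[C:5]#[N:1]>>CN(C)[C:5]1=[N:1][CH2:6][N:9]=[C:8]1c1c(F)c(F)c(F)c(F)c1F`.

As drawn, from left to right, this step is a 1,3-dipolar cycloaddition of a nitrile ylide to a cyano group.

Two molecules stand on the left. One, `[CH2-:6][N+:9]#[C:8]c1c(F)c(F)c(F)c(F)c1F`, is the nitrile ylide: a chain of C8, N9 and C6, with a formal plus charge on N9 and a formal minus charge on C6, its methylene end. The other, `CN(C)[C:5]#[N:1]`, is dimethylcyanamide, and C5 and N1 are the two atoms of its cyano group. One molecule stands on the right, `CN(C)[C:5]1=[N:1][CH2:6][N:9]=[C:8]1c1c(F)c(F)c(F)c(F)c1F`, and it is drawn with no formal charges. Its five-membered ring is made of three carbons and two nitrogens, in the sequence C5, N1, C6, N9, C8. Two bonds are new on this side. C8-C5 forms between the two carbons that bear the substituents, and C6-N1 forms between the methylene carbon and the cyano nitrogen. No drawn bond breaks. C5-N1 drops from a triple bond to a double bond. Between C8 and N9 the drawing has a triple bond on the left and a double bond on the right.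

For both reaction energies the reactant side's energy is taken off the product side's: a difference between the separate, relaxed molecules of the two sides; in this class two molecules become one; the geometries, the harmonic frequencies and the energies all come from one level, B3LYP-D3(BJ)/def2-SVP in the gas phase. For this step the calculation gives a reaction energy of -67.2 kcal/mol in electronic energy and of -62.0 kcal/mol with zero-point energy: its correction is +5.2 kcal/mol. Zero-point energy is what vibrations hold even at absolute zero, and the correction is its change from the reactant side to the product side; two molecules end as one, so free motion has turned into further vibrations, and the product side holds more zero-point energy. Over all 30,156 computed steps in which two molecules become one, whatever their class, none larger than 28 non-hydrogen atoms, the median of the corrections is +4.5 kcal/mol and four in five fall between +3.4 kcal/mol and +5.6 kcal/mol; so the rule by the count of molecules reads, for a step of no known class: its electronic reaction energy plus 4.5 kcal/mol, with 1.1 kcal/mol as the margin. That margin comes from the classes counted, most of them cycloadditions, and holds less often outside them. For the 54 steps counted in this class alone the correction has a median of +5.3 kcal/mol and spans +5.0 kcal/mol to +5.9 kcal/mol in four cases of five; the step told here stands inside that range. On a further step of the class the estimate of the reaction energy with zero-point energy is its electronic reaction energy plus 5.3 kcal/mol, with a margin of 0.6 kcal/mol, that range's farthest reach from its median, which covers at least four in five of the counted steps; neither margin says how accurate a reaction energy is at this level: each measures the spread of the correction. Here the rule by the count of molecules yields -62.7 kcal/mol and the calculation -62.0 kcal/mol: a gap of 0.7 kcal/mol, inside that rule's margin of 1.1 kcal/mol. By the class's median, -67.2 kcal/mol plus 5.3 kcal/mol, the estimate for this step is -61.9 kcal/mol: a gap of 0.1 kcal/mol to the computed -62.0 kcal/mol, inside the class's margin of 0.6 kcal/mol; of the two the class's rule lands nearer.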